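What is the barrier of the step `C[B:8](C)[C@H:2]1[CH:4]=[CH:6][C:5](CC#N)=[CH:7]1>>C[B:8](C)[C@@H:4]1[CH:2]=[CH:7][C:5](CC#N)=[CH:6]1`, and what does its number count from? Both sides hold a ring of five carbon atoms. In the reactant, C2 carries the dimethylboryl group and one hydrogen, and its ring neighbours are C4 and C7. C4 is doubly bonded to C6, C7 is doubly bonded to C5, and C5 bears the cyanomethyl group. In the product the dimethylboryl group stands on C4. B8-C4 forms, B8-C2 breaks, C2-C7 rises to a double bond, C6-C5 rises to a double bond, C4-C6 drops to a single bond and C5-C7 drops to a single bond.

The step drawn here, read from left to right, is a [1,5]-sigmatropic shift of a boryl group around a cyclopentadiene ring.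

The two sides of this step are mirror images of one molecule, which a drawing without stereo marks does not show: the step is degenerate.

The forecaster reasoned that the empty p orbital on boron could interact with the diene system. It pictured a three-centre saddle point with boron bonded partly to C2 and C4 at once. It reasoned that the ring would approach a delocalized electron distribution there. The climb was expected to stay under that of a hydrogen or alkyl shift. The forecaster reasoned that the two methyl groups on boron would push the barrier up slightly from that of a bare boryl group. For the two ends, the forecaster reasoned that both sides would have boron on a saturated ring carbon next to a diene. It expected the cyanomethyl group to change little. It also expected the substitution pattern of the diene to tip the balance slightly toward the product.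

For the answer, unless something else is named, an energy here is an electronic energy at ωB97M-V/def2-TZVP on geometries from B3LYP-D3(BJ)/def2-SVP in the gas phase, and a barrier is counted from the reactant at its lowest located minimum. The step has a barrier in electronic energy above the reactant at its lowest located minimum at ωB97M-V/def2-TZVP//B3LYP-D3(BJ)/def2-SVP in the gas phase that comes to 4.4 kcal/mol. The blind forecast of 14.0 kcal/mol for the barrier in electronic energy above the reactant at its lowest located minimum at ωB97M-V/def2-TZVP//B3LYP-D3(BJ)/def2-SVP in the gas phase was 9.6 kcal/mol too high.

The minimum at the reactant end of the path is a starting point of its own. Counted from there, the calculation gives a barrier in electronic energy above the minimum at the reactant end of the path at ωB97M-V/def2-TZVP//B3LYP-D3(BJ)/def2-SVP in the gas phase that comes to 4.4 kcal/mol.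

Next comes the level of theory, with the geometries kept. On the geometries optimised at B3LYP-D3(BJ)/def2-SVP, the saddle point's and those of the minima on both sides, the barrier in electronic energy above the reactant at its lowest located minimum in the gas phase comes to 4.6 kcal/mol at B3LYP-D3(BJ)/def2-SVP, 5.2 kcal/mol at B3LYP/6-31G(d), 4.1 kcal/mol at ωB97X-D/def2-SVP and 4.4 kcal/mol at ωB97M-V/def2-TZVP. Each shift is then taken against the level of the geometries. Going from B3LYP-D3(BJ)/def2-SVP to B3LYP/6-31G(d)//B3LYP-D3(BJ)/def2-SVP, in electronic energy in the gas phase, moves the barrier, counted from the reactant at its lowest located minimum, by 0.6 kcal/mol, which counts as about the same. Likewise, going from B3LYP-D3(BJ)/def2-SVP to ωB97X-D/def2-SVP//B3LYP-D3(BJ)/def2-SVP, in electronic energy in the gas phase, moves the barrier, counted from the reactant at its lowest located minimum, by 0.5 kcal/mol, which counts as about the same.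

The continuum media come last. Going from the gas phase to a conductor-like polarizable continuum model of acetonitrile at B3LYP-D3(BJ)/def2-SVP, in electronic energy, moves the barrier, counted from the reactant at its lowest located minimum, by 0.1 kcal/mol, which counts as about the same, and going from the gas phase to the SMD (solvation model based on density) continuum model of acetonitrile at B3LYP-D3(BJ)/def2-SVP, in electronic energy, moves the barrier, counted from the reactant at its lowest located minimum, by 0.2 kcal/mol, which counts as about the same. Then the second solvent: going from the gas phase to a conductor-like polarizable continuum model of toluene at B3LYP-D3(BJ)/def2-SVP, in electronic energy, moves the barrier, counted from the reactant at its lowest located minimum, by 0.1 kcal/mol, which counts as about the same, and going from the gas phase to the SMD (solvation model based on density) continuum model of toluene at B3LYP-D3(BJ)/def2-SVP, in electronic energy, moves the barrier, counted from the reactant at its lowest located minimum, by 0.1 kcal/mol, which counts as about the same.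

Now the two ends of the step. The blind forecast of -1.0 kcal/mol for the reaction energy in electronic energy between the separate, relaxed molecules of the two sides at ωB97M-V/def2-TZVP//B3LYP-D3(BJ)/def2-SVP in the gas phase was 1.0 kcal/mol too low, which counts as a hit. The step shows a reaction energy of 0.0 kcal/mol in electronic energy between the separate, relaxed molecules of the two sides at ωB97M-V/def2-TZVP//B3LYP-D3(BJ)/def2-SVP in the gas phase. The path closes with a reaction energy of 0.0 kcal/mol in electronic energy between the minima at the two ends of the path at ωB97M-V/def2-TZVP//B3LYP-D3(BJ)/def2-SVP in the gas phase. The step also has a reaction energy of 0.0 kcal/mol in electronic energy between the minima at the two ends of the path at B3LYP-D3(BJ)/def2-SVP in the gas phase.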